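Notes to self, one step: `COC(=O)[N-:6][N+:3](C)=[CH2:8].C[C:9]#[C:2]c1ncco1>>COC(=O)[N:6]1[N:3](C)[CH2:8][C:2](c2ncco2)=[C:9]1C`.

The forecaster reasoned from the structures that the ester group on N6 should pull the negative charge out onto its carbonyl oxygen. That should leave N6 a softer and less eager end of the three-atom unit. The forecaster mistakenly inferred that the bare methylene end C8 should then carry more of the highest occupied orbital and act as the more nucleophilic end, roles that in an azomethine imine belong to the terminal nitrogen, here N6. On the alkyne, the oxazole ring on C2 was thought to conjugate with the triple bond and polarise it. The methyl group on C9 would be a mild donor and would stand in the way.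

The step drawn here, read from left to right, is a 1,3-dipolar cycloaddition of an azomethine imine to an alkyne.

Partner A is `[CH2:8]=[N+:3](C)[N-:6]C(=O)OC`, which bears N3, N6 and C8, and partner B is `C[C:9]#[C:2]c1ncco1`, which bears C2 and C9.

Reading the drawing: two bonds form, C8-C2 and N6-C9. C8-N3 drops to a single bond, and C2-C9 drops from a triple to a double bond. The product has a five-membered ring. The ester group stays on N6, the oxazole ring stays on C2, and the methyl groups stay on N3 and C9.

The forecaster expected C8-C2 to be the shorter of the two forming bonds at the transition state. N6-C9 would stay clearly longer, held back by the delocalised charge on nitrogen and by the methyl group. For the height of the climb, the forecaster argued that a stabilised dipole and a stiff, linear alkyne should push the barrier up. It judged that the exothermic ring closure and a good frontier-orbital match should hold the barrier down. The forecaster pictured both forming bonds still long and the alkyne only partly bent at the transition state, and it concluded that this point would sit midway along the path.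

Now the calculation. The path runs in one stage, and the saddle point has a single imaginary frequency of 270i cm-1. C8-C2 makes up 72% of the stretching of the two forming bonds in the imaginary mode, and N6-C9 makes up 28% of the stretching of the two forming bonds in the imaginary mode.

The optimised saddle point has C8-C2 at 2.24 Å at the transition state. The forecast of 2.22 Å for C8-C2 came out 0.02 Å too short, which counts as a hit.

On the nitrogen side the same structure has N6-C9 at 2.34 Å. The forecast of 2.50 Å for N6-C9 came out 0.16 Å too long.

The finished ring has C8-C2 at 1.51 Å at the product end of the path and N6-C9 at 1.41 Å.

The frontier orbitals of the two separate partners give a gap of 5.0 eV from the HOMO of partner A to the LUMO of partner B at B3LYP-D3(BJ)/def2-SVP and a gap of 4.8 eV from the HOMO of partner B to the LUMO of partner A at B3LYP-D3(BJ)/def2-SVP.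

On to the energies: the level is ωB97M-V/def2-TZVP//B3LYP-D3(BJ)/def2-SVP in the gas phase, the energies are given in electronic energy and a barrier is counted from the complex of the two partners, unless something else is named. The step as a whole has a -59.0 kcal/mol reaction energy in electronic energy between the minima at the two ends of the path at ωB97M-V/def2-TZVP//B3LYP-D3(BJ)/def2-SVP in the gas phase. The climb to the saddle point comes out as a barrier of 13.2 kcal/mol in electronic energy above the complex of the two partners at ωB97M-V/def2-TZVP//B3LYP-D3(BJ)/def2-SVP in the gas phase. The blind forecast of 16.0 kcal/mol for the barrier in electronic energy above the complex of the two partners at ωB97M-V/def2-TZVP//B3LYP-D3(BJ)/def2-SVP in the gas phase came out 2.8 kcal/mol too high.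

How far have the bonds come at that point? The charges are IAO charges and the bond orders are of Wiberg's kind, in the IAO basis, at B3LYP-D3(BJ)/def2-SVP. The saddle point has C8-C2 with a bond order of 0.28 at the transition state and N6-C9 with a bond order of 0.23. Of the bonds already present in the partners, the same structure shows C8-N3 with a bond order of 1.46 and C2-C9 with a bond order of 2.38. Charge has moved between the partners as well: partner A has given up 0.05 e of charge at the transition state, and partner B has taken up 0.05 e of charge at the transition state. C8-C2 stands at 28% of its change in bond order at the transition state, and N6-C9 stands at 21% of its change in bond order. The two forming bonds have made 24% of their change in bond order on average. The blind forecast that the transition state would be central does not hold: this is an early transition state.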